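`C[C:9]([CH:4]=[CH2:7])=[CH2:3].N#C[C:1]#[C:8]C#N>>C[C:9]1=[CH:4][CH2:7][C:1](C#N)=[C:8](C#N)[CH2:3]1`

`CC[C:9]([CH:4]=[CH2:7])=[CH2:3].N#C[C:1]#[C:8]C#N>>CC[C:9]1=[CH:4][CH2:7][C:1](C#N)=[C:8](C#N)[CH2:3]1`

The two reactions drawn here belong to one class: read from left to right, each is a Diels-Alder reaction with an alkyne as the dienophile.

The methyl member and the ethyl member share their alkyne: a short linear molecule whose triple bond C1-C8 carries one cyano group on each carbon. They also share the reacting frame of the diene, four carbons in a row, C3, C9, C4 and C7, with double bonds C9-C3 and C4-C7 joined by the single bond C4-C9. C3 and C7 are the two methylene ends. In both reactions two bonds form: C7-C1 and C3-C8. No bond breaks. The other changes are changes of bond order: C9-C3 drops to a single bond, C7-C4 drops to a single bond, C4-C9 rises to a double bond, and the triple bond C1-C8 drops to a double bond.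

The one group that differs sits on C9: a methyl group in the methyl member, an ethyl group in the ethyl member. C9 is an inner carbon of the diene. It forms no new bond to the alkyne, and it stands next to C3, which does. Each product is a six-membered ring running C1, C8, C3, C9, C4, C7, with the cyano groups on C1 and C8, the methyl or ethyl group on C9, and C3 and C7 as its two methylene carbons.

A gap is called only where it is larger than 1.0 kcal/mol; both kinds of energy are computed on one set of geometries, optimised at B3LYP-D3(BJ)/def2-SVP, with the harmonic frequencies from there; both members' barriers are counted from the separated molecules; the numbers compared are barriers at B3LYP-D3(BJ)/def2-SVP in the gas phase; for the free energies every molecule counts as an ideal gas at 1 atm and 298.15 K; at the saddle point the two molecules move as one: of two molecules' translation and rotation only one molecule's is left, and the free energy counts that loss where the electronic energy does not.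

In electronic energy the barrier is 10.8 kcal/mol for the methyl member and 9.5 kcal/mol for the ethyl member; between the two lies a gap of 1.3 kcal/mol, the ethyl member being the lower.

In free energy the calculation gives 21.8 kcal/mol for the methyl member and 20.8 kcal/mol for the ethyl member; the gap, 1.0 kcal/mol, is too close to call.

The barriers move by +11.0 kcal/mol for the methyl member and by +11.3 kcal/mol for the ethyl member between electronic energy and free energy; the gap, the ethyl member's barrier less the methyl member's, goes from -1.3 kcal/mol to -1.0 kcal/mol: a move of 0.3 kcal/mol.

Across 97 counted pairs of 133 reactions in this class, a single barrier moves by a median of 12.4 kcal/mol, the gap of a pair by a median of 0.3 kcal/mol, signs left aside; eight of ten gaps stay within 0.7 kcal/mol; 62 of the pairs have a gap that is called in electronic energy: in free energy the order is kept in 57 of these, turned round in none and too close to call in 5; this pair is one of those counted.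

Turning to a further pair of the class, the gap in electronic energy carries over to free energy as it is, within 0.7 kcal/mol in eight cases of ten; a barrier by itself moves by 12.4 kcal/mol in the median, at least twice as far as a gap (0.3 kcal/mol); how true the harmonic treatment is lies outside these numbers.

With 0.3 kcal/mol, the move of this pair's gap lies within the allowance of 0.7 kcal/mol; the ethyl member has the lower barrier in electronic energy; in free energy the two are too close to call.

How often such an estimate holds was counted on some computed cases of the class; for further cases it may hold less often.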